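`CO[CH2:7][C@@H:4](C)[O:6][CH:1]=[O:2]`

Which bonds have to be made and broken at H7, O2, C7, C4 and O6 in `CO[CH2:7][C@@H:4](C)[O:6][CH:1]=[O:2]>>CO/[CH:7]=[CH:4]\C.[O:6]=[CH:1][OH:2]`?

As drawn, from left to right, this step is an ester pyrolysis (syn elimination of an acid from a carboxylic or carbonic ester).

H7-O2 forms, while H7-C7 and C4-O6 break. H7 passes from C7 to O2, and O6 leaves C4.

What does the molecule on the left carry at these atoms? It is the formate ester `CO[CH2:7][C@@H:4](C)[O:6][CH:1]=[O:2]`. C1 bears a hydrogen, the doubly bonded O2 and the singly bonded O6. C4 is a stereocentre with a methyl group, a hydrogen and O6. C7 bears the methoxy group and two hydrogens, one of them H7.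

What stands on the right? One product is formic acid, `[O:6]=[CH:1][OH:2]`: O6-C1 rises to a double bond, C1-O2 drops to a single bond, and O2 carries the former H7. The other is the enol ether `C/[CH:4]=[CH:7]\OC`: C7-C4 rises to a double bond, drawn cis, with the methoxy group on C7 and the methyl group on C4.

Each reaction energy is taken between the separate, relaxed molecules of the two sides; one set of geometries, optimised at B3LYP-D3(BJ)/def2-SVP, serves both levels; electronic energies in the gas phase are used throughout.

For this step the calculation gives a reaction energy of 18.1 kcal/mol at B3LYP-D3(BJ)/def2-SVP and of 16.0 kcal/mol at ωB97M-V/def2-TZVP: a shift of -2.1 kcal/mol.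

Within the class, over 220 counted steps, the median shift is -2.0 kcal/mol and eight of ten fall between -3.3 kcal/mol and -0.9 kcal/mol; this step, one of those counted, lies inside that span.

With a further step of this class in hand, the reaction energy at ωB97M-V/def2-TZVP is estimated as the one at B3LYP-D3(BJ)/def2-SVP less 2.0 kcal/mol, allowing 1.3 kcal/mol (how far the span above reaches from its median); such a margin covers the move from one level to the other and says nothing of the error left at the second.

This step by the rule: 18.1 kcal/mol less 2.0 kcal/mol comes to 16.1 kcal/mol; at ωB97M-V/def2-TZVP the calculation gives 16.0 kcal/mol, 0.1 kcal/mol away, inside the margin.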